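Structures first, so I write the step down: `CCC[C:3]#[N+:5][S-:2].c1cc([C:1]#[CH:4])co1>>CCC[c:3]1[n:5][s:2][c:1](-c2ccoc2)[cH:4]1`. On the left, a propyl chain sits on C3, and C3 is triply bonded to N5, which carries S2. N5 bears the formal plus charge and S2 the formal minus charge. The other molecule is a terminal alkyne: C4 carries the hydrogen, and C1 carries a furan ring through one of its carbons. The product has a five-membered ring of C3, N5, S2, C1 and C4, with the propyl chain still on C3 and the furan ring on C1.

The step drawn here, read from left to right, is a 1,3-dipolar cycloaddition of a nitrile sulfide to an alkyne.

Two bonds form, C3-C4 and S2-C1. I have that settled, and now I fix the geometries. The saddle point and the minima on both sides were optimised at B3LYP-D3(BJ)/def2-SVP, in gas phase. Every other level I take is a single point on that set of geometries. Two questions are open. How high does the saddle point stand above the separated molecules? How far does that number differ from level to level?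

What follows is electronic energy at B3LYP-D3(BJ)/def2-SVP in the gas phase wherever nothing else is named, with each barrier counted from the separated molecules. I begin with the level of the optimisation, where the calculation gives a barrier of 6.8 kcal/mol in electronic energy above the separated molecules at B3LYP-D3(BJ)/def2-SVP in the gas phase. For the two sides of the step I note a reaction energy in electronic energy between the separate, relaxed molecules of the two sides at B3LYP-D3(BJ)/def2-SVP in the gas phase that comes to -80.2 kcal/mol.

Now I keep the basis set and turn to the next level. This single point gives a barrier of 14.3 kcal/mol in electronic energy above the separated molecules at B3LYP/def2-SVP//B3LYP-D3(BJ)/def2-SVP in the gas phase. Across the step I write down a reaction energy in electronic energy between the separate, relaxed molecules of the two sides at B3LYP/def2-SVP//B3LYP-D3(BJ)/def2-SVP in the gas phase that comes to -72.1 kcal/mol. Set against B3LYP-D3(BJ)/def2-SVP, B3LYP/def2-SVP//B3LYP-D3(BJ)/def2-SVP raises the barrier, counted from the separated molecules, by 7.5 kcal/mol, both in electronic energy in the gas phase.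

Next the basis set changes. Here I get a barrier of 9.6 kcal/mol in electronic energy above the separated molecules at B3LYP-D3(BJ)/def2-TZVP//B3LYP-D3(BJ)/def2-SVP in the gas phase. The step as a whole comes with a reaction energy in electronic energy between the separate, relaxed molecules of the two sides at B3LYP-D3(BJ)/def2-TZVP//B3LYP-D3(BJ)/def2-SVP in the gas phase that comes to -77.3 kcal/mol. Set against B3LYP-D3(BJ)/def2-SVP, B3LYP-D3(BJ)/def2-TZVP//B3LYP-D3(BJ)/def2-SVP raises the barrier, counted from the separated molecules, by 2.8 kcal/mol, both in electronic energy in the gas phase.

One level remains. I read off a barrier of 13.2 kcal/mol in electronic energy above the separated molecules at M06-2X/def2-TZVP//B3LYP-D3(BJ)/def2-SVP in the gas phase. For the two sides I have a reaction energy in electronic energy between the separate, relaxed molecules of the two sides at M06-2X/def2-TZVP//B3LYP-D3(BJ)/def2-SVP in the gas phase that comes to -78.1 kcal/mol. Set against B3LYP-D3(BJ)/def2-SVP, M06-2X/def2-TZVP//B3LYP-D3(BJ)/def2-SVP raises the barrier, counted from the separated molecules, by 6.4 kcal/mol, both in electronic energy in the gas phase.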